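`COc1cccc([C@@H:4]2[CH:8]=[CH:3][CH2:5][S@@:9](=O)[O:6]2)c1`

What happens to C5-S9 and C4-O6 in `COc1cccc([C@@H:4]2[CH:8]=[CH:3][CH2:5][S@@:9](=O)[O:6]2)c1>>COc1cccc(/[CH:4]=[CH:8]/[CH:3]=[CH2:5])c1.O=[S:9]=[O:6]`, and how high is the barrier for this step?

The step drawn here, read from left to right, is a retro-hetero-Diels-Alder loss of sulfur dioxide from a sultine to a diene.

Both of the bonds you name have to break, C5-S9 and C4-O6. No bond forms between atoms that were apart in the reactant, and the other four changes are changes of order between atoms already bonded.

Look at the reactant. It holds a six-membered ring, which reads C4, C8, C3, C5, S9, O6 and back to C4. C4 is a stereocentre carrying one hydrogen, the ring oxygen O6 and an aryl group, a benzene ring with a methoxy group meta to the point of attachment. C8 and C3 each carry one hydrogen and are joined by the one double bond of this ring. C5 is a methylene group between C3 and sulfur. S9, also a stereocentre, is bonded to C5, to O6 and, by a double bond, to an oxygen outside the ring.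

Once C5-S9 and C4-O6 are gone, the ring is open on both sides and its atoms part into a chain of four carbons and a sulfur fragment. Along the chain, C5-C3 rises to a double bond, C8-C4 rises to a double bond, and C3-C8 drops to a single bond. On the sulfur side, O6-S9 rises to a double bond.

The products are a diene with C5 as its terminal methylene, the aryl group on C4, and the aryl group and C3 trans across C4-C8, and sulfur dioxide, with O6 and the other oxygen doubly bonded to S9.

At the saddle point the reacting atoms form a ring of six atoms, and the shape is exo.

Geometries from B3LYP-D3(BJ)/def2-SVP; on them electronic energies in the gas phase, barriers from the reactant at its lowest located minimum.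

At B3LYP/def2-SVP this step's barrier is 15.4 kcal/mol, at B3LYP-D3(BJ)/def2-SVP 15.0 kcal/mol: a move by -0.4 kcal/mol.

Of its class 82 steps are computed alike: for them that move has a median of -0.5 kcal/mol, and eight of ten lie between -2.0 kcal/mol and +0.2 kcal/mol: this step lies inside that span.

The class's median move, -0.5 kcal/mol, is small: what counts on a next step of this class computed alike is the allowance: the barrier at B3LYP/def2-SVP with the median added came within 1.5 kcal/mol of the barrier at B3LYP-D3(BJ)/def2-SVP in eight of ten or more of these steps.

This step's own sum, 14.9 kcal/mol, misses its barrier at B3LYP-D3(BJ)/def2-SVP by 0.1 kcal/mol: within the allowance; with nothing added the two barriers lie 0.4 kcal/mol apart; this step is one of the 82 steps counted.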